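In `CC(C)(C)[C+]([CH:9]=[CH2:7])[C:6](F)=[CH2:4]>>CC(C)(C)C1=[C:6](F)[CH2:4][CH2:7][CH+:9]1`, one bond is made and none is broken outright: C7-C4 forms, and C7-C9 and C6-C4 each drop to a single bond. The reactant `[CH2:7]=[CH:9][C+]([C:6](=[CH2:4])F)C(C)(C)C` is an open-chain cation whose carbon backbone runs through five atoms: C4, C6, an unlabelled central carbon, C9 and C7. As drawn, C6-C4 and C7-C9 are its two carbon-carbon double bonds, one on each side of the central carbon, and the formal positive charge stands on that central carbon. The product `CC(C)(C)C1=C(F)CC[CH+]1` is a cyclic cation with a ring of five carbon atoms. As drawn, from left to right, this step is a 4 pi electrocyclic ring closure of a pentadienyl cation.

The two atoms that become bonded to each other are the two ends of the backbone. C4 and C7 are both methylene ends, and each bears two hydrogens and no other group. The neighbours of these ends differ. C6, next to C4, carries a fluorine atom, whereas C9, next to C7, carries one hydrogen. The central carbon, bonded to both C6 and C9, carries a tert-butyl group. The substituted positions thus lie on the C6 side of the backbone and at its centre, and the C9 side bears hydrogen alone.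

In the product, the new C7-C4 link joins the two ends, so the five backbone atoms now make up the ring. C4 and C7 stand side by side as two ring methylene groups. The one remaining ring double bond is drawn between C6 and the neighbouring carbon that bears the tert-butyl group, and the fluorine atom stays on C6. The formal positive charge is now drawn on C9, which keeps its one hydrogen and is bonded to C7 and to the carbon bearing the tert-butyl group. No hydrogen changes its carbon, and no atom enters or leaves, so reactant and product are isomers.

Energies are electronic, at B3LYP-D3(BJ)/def2-SVP in the gas phase, counted from the minimum at the reactant end of the path; how far a bond has come means the share made of its change in Wiberg bond order between the path's two ends. 5.9 kcal/mol is the barrier, -30.1 kcal/mol the reaction energy. The saddle point in numbers: C7-C4 2.34 Å (bond order 0.34). The 180 steps of its class, computed alike, have a median of 29% for how far the forming bond has come at the saddle point, and eight of ten lie between 21% and 43%; here it is 28%: this step lies inside that span. Of these steps the half with a reaction energy of -21.1 kcal/mol or under has its saddle points at a median of 25%, the other half at 38%: in this class the bonds have come less far at the saddle points of the more downhill steps; this step is of the more downhill half. Three classes computed alike, in the order of their median reaction energies, each with that median and with the median of how far the bonds have come at its saddle points: a 1,3-dipolar cycloaddition of an azomethine imine to an alkyne, 58 steps: -58.4 kcal/mol, 24%; this step's class, 180 steps: -21.1 kcal/mol, 29%; a sulfoxide syn elimination, 65 steps: +1.2 kcal/mol, 50%. Within 14 points of the median of this step's class: there lie eight of ten or more of its steps, and so much a next step of the class has to allow for; less far the more downhill that next step is. At the more reliable ωB97M-V/def2-TZVP the median reaction energy for the sulfoxide syn elimination would be about +10 kcal/mol in place of +1.2 kcal/mol.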